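`C[C@@:9]1(c2cccc(F)c2)[CH:3]=[CH:8][O:6]1`

C9 carries both of the molecule's substituents: a methyl group and a phenyl ring with a fluorine meta to the point of attachment. C9 is also bonded to O6 and to C3. Its neighbour C3 holds one hydrogen and nothing else, and C8 likewise holds one hydrogen. O6 bears no group of its own and links C8 back to C9. Drawn in full, the reactant is `C[C@@:9]1(c2cccc(F)c2)[CH:3]=[CH:8][O:6]1`. The ring in this molecule has four members: one oxygen and three carbons. Its one double bond joins C3 and C8. C9 has four different substituents, the methyl group, the aryl ring, O6 and C3, and it is the one stereocentre in the drawing.

The ring opens in this step. O6-C9 breaks, and with that the ring is gone. C3-C9 rises to a double bond. C8-C3 drops to a single bond. O6-C8 rises to a double bond, and a carbonyl group stands at C8. No hydrogen moves, and no bond appears between atoms that were unconnected in the reactant. The four reacting atoms now lie in an open chain that runs C9, C3, C8, O6.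

The product is `C/[C:9](c1cccc(F)c1)=[CH:3]/[CH:8]=[O:6]`, an unsaturated aldehyde. C8 is the aldehyde carbon and keeps its hydrogen, and O6 is the aldehyde oxygen. C3 keeps its hydrogen too and is now an alkene carbon. C9 keeps the methyl group and the aryl ring, now as the two substituents at the far end of the alkene, and it is no longer a stereocentre. As drawn, the aryl ring lies on the same side of that double bond as C8, and the methyl group lies on the opposite side. The fluorine stays where it was on the aryl ring.

A card of this reaction's class is counted over 30 reactions that we have computed ourselves, each with a path that joins its two ends; each is, as drawn, a four-electron ring opening of a 2H-oxete; all of them have an aryl or hetaryl group as their varied group. Energies are electronic energies at ωB97M-V/def2-TZVP//B3LYP-D3(BJ)/def2-SVP in the gas phase; a barrier counts from the minimum at the reactant end of the path. The card's barriers have a median of 29.4 kcal/mol; eight of ten lie between 26.4 kcal/mol and 31.3 kcal/mol. The card's test on itself: each member is left out in turn and given the median of the others; the mean absolute error is 1.8 kcal/mol, and 53% of the estimates lie within two kcal/mol. The card's estimate for this reaction, made without it, comes to 29.5 kcal/mol. Calculated, the barrier is 26.4 kcal/mol. Against the card's middle eight tenths this barrier lies at the span's lower edge. The estimate came out 3.1 kcal/mol too high, a miss larger than the card's mean error of 1.8 kcal/mol. At the saddle point, O6-C9 measures 2.04 Å to 2.08 Å in eight of ten of the card's reactions, 2.06 Å by the card's estimate and 2.08 Å in the calculation. Judged by how far the bond changes have come, the transition state is central.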